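`CC(=O)[C@@H:2]1[CH:3]=[CH:1][CH2:8][O:5][S@:7]1=O`

Student: How does this ring lose sulfur dioxide, and how high is the barrier?

Tutor: Start with the ring of six atoms in which the bonds change: C2, C3, C1, C8, O5 and S7. The reaction as drawn is `CC(=O)[C@@H:2]1[CH:3]=[CH:1][CH2:8][O:5][S@:7]1=O>>CC(=O)/[CH:2]=[CH:3]/[CH:1]=[CH2:8].O=[S:7]=[O:5]`. The step drawn here, read from left to right, is a retro-hetero-Diels-Alder loss of sulfur dioxide from a sultine to a diene.

Now read the drawing round the ring. S7 is joined to C2 and to O5, and it carries a second oxygen by a double bond. C2 carries an acetyl group and is bonded to C3. C3-C1 is the carbon-carbon double bond of the ring. C8 is a methylene carbon bonded to C1 and to O5. Two bonds break: C2-S7 and C8-O5. C2-C3 rises to a double bond, C1-C8 rises to a double bond, O5-S7 rises to a double bond, and C3-C1 drops to a single bond. S7 leaves with O5 and its second oxygen as sulfur dioxide, and C2, C3, C1 and C8 remain in the diene, with the acetyl group on C2.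

Two conventions hold from here on: barriers are counted from the minimum at the reactant end of the path; unless something else is named they are given in electronic energy, in the gas phase, at B3LYP-D3(BJ)/def2-SVP; the bond orders are of Wiberg's kind, in the IAO basis.

Look at the two breaking bonds, C2-S7 and C8-O5. 2% into the stretch of the path in which the bonds change, the electronic energy at B3LYP-D3(BJ)/def2-SVP in the gas phase stands at 1.6 kcal/mol above the minimum at the reactant end of the path; C2-S7 is 2.09 Å long (bond order 0.66), C8-O5 is 1.46 Å long (0.89).

Where on the path does the transition state lie? The transition state lies at 45% of the stretch of the path in which the bonds change.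

And how high does it stand? The climb comes out as a 13.5 kcal/mol barrier in electronic energy above the minimum at the reactant end of the path at B3LYP-D3(BJ)/def2-SVP in the gas phase. Beside it stands a 20.2 kcal/mol barrier in electronic energy above the minimum at the reactant end of the path at ωB97M-V/def2-TZVP//B3LYP-D3(BJ)/def2-SVP in the gas phase.

How far have the two breaking bonds come at the transition state? The two breaking bonds have made 55% of their change in bond order at the transition state, on average: by that measure (under 40% early, over 60% late) it is central; where it lies on the way, in per cent of the stretch, is another measure. The path runs in one stage. The transition state is exo and s-cis: the carbonyl group on C2 has its oxygen on the same side of its bond to C2 as the forming double bond C2-C3.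

What do C2-S7 and C8-O5 look like on the product side of the transition state? 75% into the stretch of the path in which the bonds change, the electronic energy at B3LYP-D3(BJ)/def2-SVP in the gas phase stands at 8.4 kcal/mol above the minimum at the reactant end of the path; C2-S7 is 2.60 Å long (bond order 0.16), C8-O5 is 2.32 Å long (0.12). At 75% of that stretch the path is not yet at its end: the energy there lies 5.6 kcal/mol above the minimum at the product end of the path. For the whole step the calculation gives a reaction energy in electronic energy between the minima at the two ends of the path at B3LYP-D3(BJ)/def2-SVP in the gas phase that comes to 2.8 kcal/mol. A basis as small as def2-SVP describes oxidised sulfur poorly. On the same geometries the more reliable ωB97M-V/def2-TZVP gives this step a reaction energy of +0.7 kcal/mol.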